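`CC(=O)[CH:9]=[N+:7]=[N-:5].Fc1cc(F)cc(C[C:4]#[CH:8])c1`

With four groups on C9 and one partner throughout, what moves along with the barrier from member to member?

What do the members share? All four run the same reaction, drawn here for the acetyl member: `CC(=O)[CH:9]=[N+:7]=[N-:5].Fc1cc(F)cc(C[C:4]#[CH:8])c1>>CC(=O)[C@@H:9]1[N:7]=[N:5][C:4](Cc2cc(F)cc(F)c2)=[CH:8]1`. Two bonds form, C9-C8 and N5-C4, and they close one ring. Its five atoms are C9, N7, N5, C4 and C8, and the reacting atoms form a ring of five at the transition state. In the drawn product C9-N7 drops to a single bond, and the triple bond C8-C4 ends up as the carbon-carbon double bond of the ring. C4 keeps its side chain, a methylene link to the difluorinated benzene ring, and C8 keeps its hydrogen.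

Where do the members differ? The alkyne `[CH:8]#[C:4]Cc1cc(F)cc(F)c1` stays the same in all of them. Only the group on C9 changes, and C9 is itself a reacting atom, one end of the new bond C9-C8. The drawings give two pairs. In `[CH2:9]=[N+:7]=[N-:5]` and `C[CH:9]=[N+:7]=[N-:5]`, the hydrogen and methyl members, C9 carries hydrogen alone, or hydrogen and a methyl group. In `CC(=O)[CH:9]=[N+:7]=[N-:5]` and `COC(=O)[CH:9]=[N+:7]=[N-:5]`, the acetyl and methoxycarbonyl members, a carbonyl carbon is bonded directly to C9. That carbonyl carbon bears a methyl group in the first of these and a methoxy group in the second.

How high is the climb for each member? The setting, unless another is named: electronic energy, ωB97M-V/def2-TZVP//B3LYP-D3(BJ)/def2-SVP, the gas phase, with a barrier measured from the separated molecules. Taking one member from each pair, the barrier in electronic energy above the separated molecules at ωB97M-V/def2-TZVP//B3LYP-D3(BJ)/def2-SVP in the gas phase for the acetyl member, 17.4 kcal/mol, and that for the hydrogen member, 16.7 kcal/mol, are about the same. The lowest barrier in electronic energy above the separated molecules at ωB97M-V/def2-TZVP//B3LYP-D3(BJ)/def2-SVP in the gas phase in the series is 13.7 kcal/mol, for the methyl member. The remaining member has a barrier for the methoxycarbonyl member of 17.9 kcal/mol in electronic energy above the separated molecules at ωB97M-V/def2-TZVP//B3LYP-D3(BJ)/def2-SVP in the gas phase. The four members span a range of 4.2 kcal/mol between the lowest and the highest value of the barrier in electronic energy above the separated molecules at ωB97M-V/def2-TZVP//B3LYP-D3(BJ)/def2-SVP in the gas phase in the series.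

What state are the bonds in at the saddle point? The bond orders are of Wiberg's kind, in the IAO basis, at B3LYP-D3(BJ)/def2-SVP. The transition state is early in all four members. The two new bonds can be read for one member of each pair. C9-C8 has made 29% of its change in bond order at the transition state of the methyl member, and N5-C4 has made 20% of its change in bond order. C9-C8 has made 32% of its change in bond order at the transition state of the methoxycarbonyl member, and N5-C4 has made 26% of its change in bond order.

Which quantity comes beside the barriers? Take the energy of the whole reaction. In rising order of the reaction energy in electronic energy between the separate, relaxed molecules of the two sides at ωB97M-V/def2-TZVP//B3LYP-D3(BJ)/def2-SVP in the gas phase: the methyl member, -59.8 kcal/mol; the hydrogen member, -58.5 kcal/mol; the acetyl member, -49.8 kcal/mol, and the methoxycarbonyl member, -49.1 kcal/mol, about the same. Does the reaction energy go along with the barrier here?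

Among the four members, in every pair that differs in both, the lower barrier in electronic energy above the separated molecules at ωB97M-V/def2-TZVP//B3LYP-D3(BJ)/def2-SVP in the gas phase goes with the lower reaction energy between the separate, relaxed molecules of the two sides.

The remaining quantity is a distance at the transition state. In rising order of the length of N5-C4 at the transition state: the methoxycarbonyl member, 2.26 Å, and the acetyl member, 2.27 Å, about the same; the hydrogen member, 2.38 Å, and the methyl member, 2.39 Å, about the same. And the N5-C4 distance at the transition state, does it go along with the barrier?

Among the four members, in every pair that differs in both, the lower barrier in electronic energy above the separated molecules at ωB97M-V/def2-TZVP//B3LYP-D3(BJ)/def2-SVP in the gas phase goes with the longer N5-C4 distance at the transition state; in one further pair the barrier differs though that distance does not.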